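Next to the reacting atoms of the drawing sit a methyl group on one side and a benzene ring with a methoxy group on the other: `C[CH:8]=[C:4]=O.COc1ccccc1[CH:5]=[O:3]>>COc1ccccc1[C@@H:5]1[C@H:8](C)[C:4](=O)[O:3]1`. The step drawn here, read from left to right, is a [2+2] cycloaddition of a ketene with a carbonyl compound to a beta-lactone.

In the ketene `C[CH:8]=[C:4]=O`, C8 carries the methyl group and one hydrogen and is double-bonded to C4, which is double-bonded in turn to an oxygen atom that bears no label. The carbonyl compound `COc1ccccc1[CH:5]=[O:3]` is an aromatic aldehyde: C5 is double-bonded to O3, carries one hydrogen and is attached to the benzene ring. The methoxy group stands on the ring carbon next to the one that bears C5, ortho to the aldehyde group. The product `COc1ccccc1[C@H:5]1[O:3][C:4](=O)[C@H:8]1C` is one molecule with a four-membered ring. Each reactant brings two atoms to that ring: C8 and C4 from the ketene, C5 and O3 from the aldehyde. Two bonds form. The new bond C8-C5 joins the carbon that bears the methyl group to the aldehyde carbon, and the new bond C4-O3 joins the ketene carbon that bears the oxygen to the aldehyde oxygen. C8-C4 drops to a single bond, and C5-O3 drops to a single bond. The methyl group and the aromatic ring end on neighbouring ring atoms. C5 and C8 become stereocentres, and the drawing fixes the configuration at each.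

In this class two molecules become one; for both reaction energies the reactant side's energy is taken off the product side's: a difference between the separate, relaxed molecules of the two sides; everything here is at B3LYP-D3(BJ)/def2-SVP in the gas phase, the geometries and harmonic frequencies too; each species counts as an ideal gas at 1 atm, 298.15 K. This step's reaction energy is -31.9 kcal/mol in electronic energy and -14.1 kcal/mol in free energy: a correction of +17.8 kcal/mol. Two molecules end as one, so free motion has turned into vibration: the entropy term alone comes to +14.4 kcal/mol; zero-point energy and thermal enthalpy make up the other +3.4 kcal/mol of the correction. Over 22,021 computed steps of every class in which two molecules become one (up to 28 non-hydrogen atoms), the corrections have their median at +18.1 kcal/mol; +16.1 kcal/mol to +19.7 kcal/mol holds four in five; for a similar step of a class not counted here: add 18.1 kcal/mol to its electronic reaction energy; margin 2.0 kcal/mol. That margin comes from the classes counted, most of them cycloadditions, and does not hold for every class: many steps that join two molecules add only about 15 kcal/mol. Narrowed to this class (383 counted steps) the median correction is +18.2 kcal/mol and four in five fall between +17.1 kcal/mol and +19.0 kcal/mol; the step told here stands inside that range. With the class known, add 18.2 kcal/mol to a further step's electronic reaction energy to get the one in free energy, with a margin of 1.1 kcal/mol (how far that range reaches from its median); such a margin covers the correction alone and says nothing of how accurate either reaction energy is. On this step the coarser rule gives -13.8 kcal/mol against -14.1 kcal/mol computed: 0.3 kcal/mol apart, inside the coarser rule's margin of 2.0 kcal/mol. The class's rule on this step: -31.9 kcal/mol plus 18.2 kcal/mol gives -13.7 kcal/mol, 0.4 kcal/mol from the computed -14.1 kcal/mol, inside the class's margin of 1.1 kcal/mol; on this step the rule by the count of molecules is the closer of the two.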